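`Cc1ccc(C[C:3]#[CH:9])cc1.C[B:5](Cl)[Cl:4]`

The question is how far the barrier of the step below differs from level to level when every level works on the same optimised structures.

The drawn structures come first. C3 is the inner carbon of a terminal alkyne, and it carries a methylene group that leads to a benzene ring with a methyl group in the para position. C9 is the terminal alkyne carbon and carries one hydrogen. B5 carries a methyl group and two chlorine atoms, one of which is Cl4. The step as drawn is `Cc1ccc(C[C:3]#[CH:9])cc1.C[B:5](Cl)[Cl:4]>>Cc1ccc(C/[C:3](=[CH:9]/[Cl:4])[B:5](C)Cl)cc1`. On the right, C3 carries B5 and still holds the methylene group, while C9 carries Cl4 and keeps its hydrogen. Boron keeps its methyl group and its other chlorine. Two bonds form, C3-B5 and C9-Cl4, and one breaks, B5-Cl4. C3-C9 is drawn as a triple bond on the left and as a double bond on the right.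

The step drawn here, read from left to right, is a haloboration of an alkyne, boron and the halogen adding to one side over four centres.

The saddle point and the minima on both sides were optimised at B3LYP-D3(BJ)/def2-SVP, and every other level is a single point on those geometries. Three questions are open. How high is the barrier at the level of the geometry? How far from that value does each other level put it? What reaction energy does each level give? For the energies that answer them, unless something else is named, an energy here is an electronic energy at B3LYP-D3(BJ)/def2-SVP in the gas phase and a barrier is counted from the complex of the two partners.

The shifts come ahead of the barriers. The opening case keeps the basis set of the geometry, and here set against B3LYP-D3(BJ)/def2-SVP, B3LYP/def2-SVP//B3LYP-D3(BJ)/def2-SVP raises the barrier, counted from the complex of the two partners, by 2.2 kcal/mol; both barriers are in electronic energy in the gas phase. The next case changes the basis set alone, and here set against B3LYP-D3(BJ)/def2-SVP, B3LYP-D3(BJ)/def2-TZVP//B3LYP-D3(BJ)/def2-SVP raises the barrier, counted from the complex of the two partners, by 1.9 kcal/mol; both barriers are in electronic energy in the gas phase. The remaining two levels share a different functional, each with its own basis set. For the first of them, set against B3LYP-D3(BJ)/def2-SVP, ωB97X-D/6-311+G(d,p)//B3LYP-D3(BJ)/def2-SVP raises the barrier, counted from the complex of the two partners, by 3.2 kcal/mol; both barriers are in electronic energy in the gas phase. For the second, set against B3LYP-D3(BJ)/def2-SVP, ωB97X-D/def2-TZVP//B3LYP-D3(BJ)/def2-SVP raises the barrier, counted from the complex of the two partners, by 3.6 kcal/mol; both barriers are in electronic energy in the gas phase.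

Now the barriers themselves, in the same order of levels. One set of structures, the saddle point and the minima on both sides as optimised at B3LYP-D3(BJ)/def2-SVP, gives a barrier in electronic energy above the complex of the two partners in the gas phase of 22.5 kcal/mol at B3LYP-D3(BJ)/def2-SVP, 24.7 kcal/mol at B3LYP/def2-SVP, 24.4 kcal/mol at B3LYP-D3(BJ)/def2-TZVP, 25.7 kcal/mol at ωB97X-D/6-311+G(d,p) and 26.1 kcal/mol at ωB97X-D/def2-TZVP.

The reaction energies remain, taken between the same two minima and in the same order. The step has a -10.6 kcal/mol reaction energy in electronic energy between the minima at the two ends of the path at B3LYP-D3(BJ)/def2-SVP in the gas phase. Next comes a -10.1 kcal/mol reaction energy in electronic energy between the minima at the two ends of the path at B3LYP/def2-SVP//B3LYP-D3(BJ)/def2-SVP in the gas phase. The third entry is a -9.4 kcal/mol reaction energy in electronic energy between the minima at the two ends of the path at B3LYP-D3(BJ)/def2-TZVP//B3LYP-D3(BJ)/def2-SVP in the gas phase. Then come a -9.2 kcal/mol reaction energy in electronic energy between the minima at the two ends of the path at ωB97X-D/6-311+G(d,p)//B3LYP-D3(BJ)/def2-SVP in the gas phase and a -10.1 kcal/mol reaction energy in electronic energy between the minima at the two ends of the path at ωB97X-D/def2-TZVP//B3LYP-D3(BJ)/def2-SVP in the gas phase.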